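In the reaction `CCC[C:4]1([C:8](=O)[N:2]=[N+:7]=[N-:3])CC1>>CCC[C:4]1([N:2]=[C:8]=O)CC1.[N:7]#[N:3]`, the reactant carries a three-membered carbon ring, and one ring carbon bears a propyl chain. That ring carbon is C4, and its remaining bond runs to the carbonyl carbon C8. C8 holds the carbonyl oxygen and the azide chain, which starts at N2 and continues through N7 to N3; as drawn, N7 has a formal positive charge and N3 a formal negative charge. The step drawn here, read from left to right, is a Curtius rearrangement.

Reading across the arrow, C4-C8 breaks, C4-N2 forms and N2-N7 breaks. C8-N2 rises to a double bond, and C8 keeps its oxygen, so the right-hand side has an isocyanate group on the ring carbon. N7 and N3 leave as a nitrogen molecule, drawn with a triple bond between them. The ring, the propyl chain and the carbonyl oxygen stand on both sides of the arrow with their drawn bonds unchanged.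

Several things stay open. How high is the barrier of this shift? Where along the path does the transition state lie? Do the bonds at C4 and the bond between N2 and N7 change together or one after the other? And does the path pass through an intermediate?

Unless something else is named, an energy here is an electronic energy at B3LYP-D3(BJ)/def2-SVP in the gas phase, and a barrier is counted from the minimum at the reactant end of the path. Bond orders are Wiberg bond orders in the IAO basis and charges are IAO charges. Three distances carry the account of the path: the gap between C4 and N2, the bond C4-C8 and the bond N2-N7. Along the path, at 3% of the stretch of the path in which the bonds change the electronic energy at B3LYP-D3(BJ)/def2-SVP in the gas phase is 18.3 kcal/mol above the minimum at the reactant end of the path, with C4-N2 at 2.39 Å (bond order 0.02), C4-C8 at 1.53 Å (0.93), N2-N7 at 1.40 Å (1.24).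

Next in view is the summit of the energy profile, the structure at which the climb ends. The calculation gives a barrier in electronic energy above the minimum at the reactant end of the path at B3LYP-D3(BJ)/def2-SVP in the gas phase that comes to 39.2 kcal/mol. Beside it stands a barrier in electronic energy above the minimum at the reactant end of the path at ωB97M-V/def2-TZVP//B3LYP-D3(BJ)/def2-SVP in the gas phase that comes to 30.7 kcal/mol. Where is that summit? The transition state lies at 23% of the stretch of the path in which the bonds change. Judged by how far the bond changes have come, the transition state is early. Which of the bonds has moved most at this structure? At the transition state, N2-N7 is further along than C4-N2, and N2-N7 is further along than C4-C8 at the transition state.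

The comparison can be carried along the whole stretch, one bond at a time, and N2-N7 is the bond to take up next. N2-N7 is half changed at 17% of the stretch of the path in which the bonds change. The two bonds at C4 come next: C4-C8 is half changed at 45% of that stretch, and C4-N2 is half changed at 48% of that stretch. As for the sequence, along the path N2-N7 changes before C4-N2, and along the path C4-C8 lags behind N2-N7. The pair at C4 remains. Along the path C4-C8 and C4-N2 change together. Is there an intermediate on the way? The path runs in one stage.

The three distances deserve a second look beyond the transition state, C4 being the atom to watch. There, at 76% of the stretch of the path in which the bonds change the electronic energy at B3LYP-D3(BJ)/def2-SVP in the gas phase is 12.7 kcal/mol below the minimum at the reactant end of the path, with C4-N2 at 1.56 Å (bond order 0.81), C4-C8 at 1.97 Å (0.12), N2-N7 at 2.56 Å (0.01). At 76% of that stretch the path is not yet at its end: the energy there lies 31.4 kcal/mol above the minimum at the product end of the path. The step as a whole has a -44.1 kcal/mol reaction energy in electronic energy between the minima at the two ends of the path at B3LYP-D3(BJ)/def2-SVP in the gas phase. B3LYP-D3(BJ)/def2-SVP puts this step's reaction energy too high: on the same geometries ωB97M-V/def2-TZVP gives -52.1 kcal/mol.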